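`C[N-:7][N+:9]#[C:4]C(F)(F)F.N#C[C:3]#[CH:6]`

What does the drawing fix before any calculation? C4 carries a trifluoromethyl group, N7 a methyl group, C3 a cyano group and C6 a hydrogen. N9 stands between N7 and C4 and bears no substituent.

The step drawn here, read from left to right, is a 1,3-dipolar cycloaddition of a nitrile imine to an alkyne.

Partner A is `C[N-:7][N+:9]#[C:4]C(F)(F)F`, which bears C4, N7 and N9, and partner B is `[CH:6]#[C:3]C#N`, which bears C3 and C6.

Which bonds must form? The two new bonds C4-C6 and N7-C3 close the five-membered ring of the product.

What should happen on the way there can be argued from these groups alone. The forecaster reasoned that partner A was a reactive dipole and that partner B was a good match for it. It reasoned that the trifluoromethyl group on C4 would make partner A less nucleophilic toward an already electron-poor alkyne and would raise the barrier somewhat. Counting from the complex was expected to add to the barrier. The forecaster reasoned that C4 was the more nucleophilic end of partner A and that it would pair with the electrophilic C6. C4-C6 should then be the further developed bond at the transition state. N7-C3 was expected to lag through weaker orbital matching and to stay the longer of the two.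

First the geometry: how long are the forming bonds at the saddle point? The calculation finds lengths of 2.27 Å for C4-C6 and 2.61 Å for N7-C3 at the transition state. The forecast of 2.18 Å for C4-C6 is 0.09 Å shorter than the calculated value and counts as a hit. The forecast of 2.40 Å for N7-C3 is 0.21 Å shorter than the calculated value.

Is there anything between the two ends of the path that a sceptic has to allow for? The optimised structure has a single imaginary frequency of 288i cm-1, and the path has a single stage.

Lengths are one measure of how far a bond has come, and bond orders are another. By bond order is meant the Wiberg bond order in the IAO basis, by charge the IAO charge, at B3LYP-D3(BJ)/def2-SVP. The saddle point has a bond order of 0.24 for C4-C6 at the transition state and a bond order of 0.12 for N7-C3. What of N9-N7, C4-N9 and C6-C3, the other bonds at the reacting atoms? The same structure has a bond order of 1.59 for N9-N7, a bond order of 2.01 for C4-N9 and a bond order of 2.52 for C6-C3.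

Turned into progress, C4-C6 has made 17% of its change in bond order, and N7-C3 has made 9% of its change in bond order. Along the path N7-C3 lags behind C4-C6. The blind forecast that C4-C6 would be further along than N7-C3 at the transition state has the numbers leaning in its favour: they put C4-C6 ahead, though not by enough on every measure for a firm call.

Where between the two ends does the structure lie? The two forming bonds have made 13% of their change in bond order on average at the transition state, and this is an early transition state.

Does charge pass between the partners by this point, and in which direction? Partner A has given up 0.11 e of charge at the transition state, and partner B has taken up 0.11 e of charge at the transition state. For the frontier orbitals, the gap from the HOMO of partner B to the LUMO of partner A at B3LYP-D3(BJ)/def2-SVP, 7.2 eV, is larger than the gap from the HOMO of partner A to the LUMO of partner B at B3LYP-D3(BJ)/def2-SVP, 5.3 eV.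

How high is the climb? Unless something else is named, an energy here is an electronic energy at ωB97M-V/def2-TZVP on geometries from B3LYP-D3(BJ)/def2-SVP in the gas phase, and a barrier is counted from the complex of the two partners. The calculation puts the step at an 8.6 kcal/mol barrier in electronic energy above the complex of the two partners at ωB97M-V/def2-TZVP//B3LYP-D3(BJ)/def2-SVP in the gas phase. The blind forecast of 11.0 kcal/mol for the barrier in electronic energy above the complex of the two partners at ωB97M-V/def2-TZVP//B3LYP-D3(BJ)/def2-SVP in the gas phase lies 2.4 kcal/mol over the calculated value.

Where does the step end? The path closes with a -115.3 kcal/mol reaction energy in electronic energy between the minima at the two ends of the path at ωB97M-V/def2-TZVP//B3LYP-D3(BJ)/def2-SVP in the gas phase.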